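On seeing the four-membered ring of `O=C1CC[C@@H]1O`, the forecaster thought of a fragmentation. In the labelled reaction `O=C1C[CH2:2][C@@H:1]1[OH:9]>>[O-]C(C[CH3:2])=[C+:1][OH:9]` the carbon C1 carries the hydroxyl oxygen O9 and the hydrogen H1, and it is joined in the ring to the methylene carbon C2 on one side and to the carbonyl carbon on the other. Three bonds change as drawn. The ring bond C1-C2 breaks. The bond C1-H1 breaks as well. A new bond C2-H1 forms, and C2 becomes the methyl end of an ethyl chain in the open product `[CH3:2]CC([O-])=[C+:1][OH:9]`. C1 keeps only two neighbours, O9 and the former carbonyl carbon, and it is drawn with a positive formal charge next to the carbon that bears a negatively charged oxygen. The three reacting atoms C1, C2 and H1 make up a three-membered ring at the transition state.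

The forecaster reasoned that the drawn product has the electron count of a carbene bearing a hydroxyl and an acyl group. It reasoned that making such a species by cutting a carbon-carbon bond while shifting a hydrogen should be very costly. The forecaster judged that opening the ring and donation from the hydroxyl lone pair would reduce the cost only in part, so that the reaction should remain strongly uphill. From an uphill step run in a single act the forecaster inferred that the transition state should look like the product, and it expected a late one. At such a point the ring bond was expected to be largely gone. The hydrogen was expected to have travelled much of its way toward the methylene carbon. The forecaster thought that its old bond to C1 would be lengthened yet still present, since the hydrogen should have to bridge a widening gap between the two carbons. The barrier was expected to lie close to the reaction energy, with an added cost for distorting the hydrogen bridge.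

The geometry is the place to begin with the calculation. It starts from a C1-C2 distance of 1.57 Å at the reactant end of the path and a C1-H1 distance of 1.11 Å. The saddle point then shows 1.37 Å for C2-H1 and 1.29 Å for C1-H1 and 2.27 Å for C1-C2 at the transition state. Of the two distances to the hydrogen, C1-H1 at the transition state, 1.29 Å, is shorter than C2-H1, 1.37 Å. According to the calculation, the path runs in one stage.

How far each bond has changed is a question for the bond orders; the bond orders are of Wiberg's kind, in the IAO basis and the charges are IAO charges, at B3LYP-D3(BJ)/def2-SVP. The calculation gives a bond order of 0.36 for C1-C2 at the transition state, a bond order of 0.53 for C1-H1 and a bond order of 0.41 for C2-H1. Expressed as progress, C1-C2 has covered 63% of the way to its product bond order, while C1-H1 has covered 42% of the way to its product bond order. For the new bond to the methylene carbon, C2-H1 has covered 42% of the way to its product bond order. Over the set, the three forming and breaking bonds have made 49% of their change in bond order on average. The bond from C1 to the hydroxyl oxygen takes part too, and the calculation finds a bond order of 1.29 for O9-C1. The charges on the bridge can be followed on the hydrogen, for which the calculation gives H1 with a charge of 0.14 e at the reactant end of the path and H1 with a charge of 0.17 e at the transition state.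

The question of cost comes next, and a convention is needed for it: barriers are counted from the minimum at the reactant end of the path; unless something else is named they are given in electronic energy, in the gas phase, at ωB97M-V/def2-TZVP//B3LYP-D3(BJ)/def2-SVP. The calculation gives a barrier of 62.7 kcal/mol in electronic energy above the minimum at the reactant end of the path at ωB97M-V/def2-TZVP//B3LYP-D3(BJ)/def2-SVP in the gas phase. For the step as a whole it gives a reaction energy of 39.6 kcal/mol in electronic energy between the minima at the two ends of the path at ωB97M-V/def2-TZVP//B3LYP-D3(BJ)/def2-SVP in the gas phase. At this level the barrier lies further above the reaction energy than the forecaster expected.

The guesses can now be taken one at a time. On the height of the climb, the blind forecast of 65.0 kcal/mol for the barrier in electronic energy above the minimum at the reactant end of the path at ωB97M-V/def2-TZVP//B3LYP-D3(BJ)/def2-SVP in the gas phase came out 2.3 kcal/mol too high. On the look of the saddle point, the blind forecast that the transition state would be late does not hold: this is a central transition state. On the bond that holds the migrating hydrogen to its old carbon, the blind forecast of 1.40 Å for C1-H1 at the transition state came out 0.11 Å too long, which counts as a hit. On the opening ring bond, the forecast of 2.15 Å for C1-C2 came out 0.12 Å too short, which counts as a hit.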